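How far apart do two kinds of calculation put the barrier of this alkyne step, and how does this step sit among its like?

Let us begin with the groups on the reacting atoms in the drawn reaction, `CCC(C)(C)[C:3]#[CH:7].Cl[B:6](Cl)[Cl:4]>>CCC(C)(C)/[C:3](=[CH:7]/[B:6](Cl)Cl)[Cl:4]`. As drawn, from left to right, this step is a haloboration of an alkyne, boron and the halogen adding to one side over four centres.

The alkyne is terminal: C7 carries one hydrogen, and C3 is joined to a quaternary carbon that bears two methyl groups and an ethyl group. Its partner is boron trichloride. B6 carries three chlorines and nothing else, all three drawn alike, and the one that changes partner is labelled Cl4. Two bonds form in the step, C7-B6 and C3-Cl4, and one breaks, B6-Cl4. The product is an alkenyl dichloroborane: C7 now bears the dichloroboryl group and its hydrogen, C3 bears Cl4 and the quaternary carbon, and C7-C3 is drawn double where the alkyne has it triple.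

Barriers from the separated molecules, in electronic energy, in the gas phase, on geometries optimised at B3LYP-D3(BJ)/def2-SVP. From B3LYP/def2-SVP to B3LYP-D3(BJ)/def2-SVP this step's barrier goes from 12.8 kcal/mol to 3.9 kcal/mol: by -8.9 kcal/mol. For that change the class's median is -8.0 kcal/mol over 53 steps computed alike; eight of ten lie between -10.4 kcal/mol and -6.1 kcal/mol; this step lies inside that span. For a next step computed alike expect the barrier at B3LYP-D3(BJ)/def2-SVP within 2.4 kcal/mol of its barrier at B3LYP/def2-SVP plus the class's median: it held in eight of ten or more of these steps. With nothing added this step's barriers at B3LYP/def2-SVP and at B3LYP-D3(BJ)/def2-SVP lie 8.9 kcal/mol apart; once the median is added the distance is 0.9 kcal/mol (the sum: 4.8 kcal/mol): within the allowance. This step is itself among the 53 steps counted.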